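`N#C[c:4]1[cH:2][cH:1]o[cH:6]1.COC(=O)[C:3](CO)=[CH2:7]`

Same diene in both reactions: `N#Cc1ccoc1`, a five-membered ring with one oxygen and a cyano group. Same ester group on C3 of the dienophile, same methylene end at C7. I write out the hydroxymethyl case with its labels: `N#C[c:4]1[cH:2][cH:1]o[cH:6]1.COC(=O)[C:3](CO)=[CH2:7]>>COC(=O)[C@@:3]1(CO)[C@@H:1]2O[C@@H:6]([C:4](C#N)=[CH:2]2)[CH2:7]1`. Two bonds form, C1-C3 and C6-C7. C1 and C6 are the ring carbons beside the oxygen. C2-C4 rises to a double bond. C1-C2, C4-C6 and C3-C7 drop to single bonds.

One thing differs: the group on C3. The hydroxymethyl member starts from `[CH2:7]=[C:3](CO)C(=O)OC`, the methylthio member from `[CH2:7]=[C:3](SC)C(=O)OC`. The hydroxymethyl group is tied to C3 by carbon, the methylthio group by sulfur. C3 gains a bond in this step. The varied group stands right on a reacting atom.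

I put my questions down. What does the swap do to the barrier? Which new bond has come further in each transition state? What charge sits on C3? Where does each reaction end?

Barrier now. I fix my terms: what follows is electronic energy at ωB97M-V/def2-TZVP on geometries from B3LYP-D3(BJ)/def2-SVP in the gas phase, with each barrier counted from the separated molecules, wherever nothing else is named. The calculation finds that going from the hydroxymethyl member to the methylthio member raises the barrier in electronic energy above the separated molecules at ωB97M-V/def2-TZVP//B3LYP-D3(BJ)/def2-SVP in the gas phase by 3.9 kcal/mol, from 18.5 kcal/mol to 22.4 kcal/mol.

On to the transition states. Bonds and charges need a definition too: charges are IAO charges and bond orders are Wiberg bond orders in the IAO basis, at B3LYP-D3(BJ)/def2-SVP.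

I take C1-C3 to begin with, the bond at the changed carbon. In the optimised structures, C1-C3 at the transition state of the hydroxymethyl member, 2.50 Å, is shorter than that bond at the transition state of the methylthio member, 2.63 Å. Then C6-C7, the bond at the methylene end. Here C6-C7 at the transition state of the hydroxymethyl member, 1.88 Å, is longer than that bond at the transition state of the methylthio member, 1.80 Å.

Within each member, which new bond has come further? At the transition state of the hydroxymethyl member, C1-C3 is less advanced than C6-C7. For the other member, C6-C7 is further along than C1-C3 at the transition state of the methylthio member. Where does each saddle point stand on its path? The transition state is central in both members.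

Now C3 itself, the atom that carries the group. The charge on C3 at the transition state of the methylthio member, -0.19 e, is more negative than that at the transition state of the hydroxymethyl member, -0.10 e. I check the other reacting carbons, C1, C6 and C7. The two members are about the same in the charge on C1, the charge on C6 and the charge on C7, all at the transition state.

Now the end of the step. The products are `COC(=O)[C@]1(CO)C[C@H]2O[C@@H]1C=C2C#N` and `COC(=O)[C@]1(SC)C[C@H]2O[C@@H]1C=C2C#N`. Each has an oxygen bridge across a six-membered carbon ring. The reaction energy in electronic energy between the separate, relaxed molecules of the two sides at ωB97M-V/def2-TZVP//B3LYP-D3(BJ)/def2-SVP in the gas phase for the hydroxymethyl member, -15.1 kcal/mol, is lower than that for the methylthio member, -13.4 kcal/mol.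

One more pair of barriers: the barrier in electronic energy above the separated molecules at B3LYP-D3(BJ)/def2-SVP in the gas phase for the hydroxymethyl member, 11.2 kcal/mol, is lower than that for the methylthio member, 13.6 kcal/mol.

Does the C6-C7 distance at the transition state go along with the barrier here?

In this pair the lower barrier in electronic energy above the separated molecules at ωB97M-V/def2-TZVP//B3LYP-D3(BJ)/def2-SVP in the gas phase goes with the longer C6-C7 distance at the transition state.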